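Start with the groups on the drawing `[H]/N=[C:2]1\C[CH:1]=[CH:5][CH:3]1O>>[H]/N=[C:2]1\C[CH:1]1/[CH:5]=[CH:3]\O`: C2 carries the imine nitrogen, C3 beside it carries the hydroxyl group and one hydrogen, and C1 and C5 are the two ends of a carbon-carbon double bond, each with one hydrogen. A carbon-carbon bond forms, a carbon-carbon bond breaks, a carbon-carbon single bond becomes a double bond and a carbon-carbon double bond becomes a single bond: this step and the other members of its class, steps that start from one molecule, taken from two public data sets and computed anew, share this pattern of bonds. In the steps of one class the same bonds change and the same ones share an atom; the members have at most 10 non-hydrogen atoms.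

The reactant is a five-membered ring of carbon atoms. Going round it: C2, a methylene carbon, C1, C5, C3, and from C3 back to C2. C2 and C3 are direct neighbours, and the methylene carbon stands between C2 and C1, so the new bond joins two ring atoms that are one carbon apart. C3-C2 breaks and C2-C1 forms in the same step. C3-C5 rises to a double bond, and C5-C1 drops to a single bond. At the saddle point the reacting atoms C1, C2, C3 and C5 form a ring of four atoms.

New in the product `[H]/N=[C:2]1\C[CH:1]1/[CH:5]=[CH:3]\O` is a three-membered ring of C2, C1 and the methylene carbon. C2 now bears the imine nitrogen on that small ring, and C1 bears one hydrogen and a two-carbon chain of C5 and C3. C3 now bears the hydroxyl group on a carbon-carbon double bond, which makes that chain an enol.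

B3LYP-D3(BJ)/def2-SVP for energies, geometries and harmonic frequencies alike, an ideal gas at 298.15 K and 1 atm; in this class one molecule passes through the saddle point, and barriers count from the minimum at the reactant end of the path. A free energy of activation holds more than the electronic barrier: the changes in zero-point energy and thermal enthalpy, and the entropy change times minus the temperature. The electronic barrier of this step, 90.7 kcal/mol, becomes 87.7 kcal/mol in free energy: the correction amounts to -3.0 kcal/mol. Taken alone the entropy term amounts to -0.2 kcal/mol; with one molecule, translation is kept and rotation nearly so, and what changes is vibration. Counted over 812 of the class's steps, the correction has a median of -2.1 kcal/mol; the middle four fifths reach from -3.8 kcal/mol to -0.1 kcal/mol; the step told here lies inside that range. On a further step of the class take 2.1 kcal/mol off the electronic barrier and keep a margin of 2.0 kcal/mol: that held in at least four of five counted steps. On this step the rule predicts 88.6 kcal/mol, the calculation finds 87.7 kcal/mol, 0.9 kcal/mol away, inside the margin.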